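Six reacting atoms make up the ring in which the bonds change, and the reaction as drawn shows which six: `CO[C:7]([CH:3]=[CH2:9])=[CH2:8].C[C:6](c1ccccc1)=[S:2]>>CO[C:7]1=[CH:3][CH2:9][C@:6](C)(c2ccccc2)[S:2][CH2:8]1`. As drawn, from left to right, this step is a hetero-Diels-Alder reaction of a diene with a thiocarbonyl compound.

Take nothing on trust, and begin with the labels. C9 and C8 are the two terminal carbons of the four-carbon unit, while C6 and S2 are the two ends of the thiocarbonyl group. C9-C6 forms, and C8-S2 forms. C6-S2 drops to a single bond, C9-C3 drops to a single bond, C7-C8 drops to a single bond, and C3-C7 rises to a double bond. The methoxy group stays on C7; the methyl and phenyl groups stay on C6. The saddle point is endo, with phenyl as the reference group.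

How high is the climb to that saddle point? And when somebody quotes "the barrier", which energy, which zero, which level and which medium are meant? Those have to be known before a value means anything. The terms come first: unless the sentence names something else, read every energy as electronic energy at ωB97M-V/def2-TZVP on geometries from B3LYP-D3(BJ)/def2-SVP in the gas phase and every barrier as measured from the separated molecules. In those terms the calculation finds a barrier that comes to 14.3 kcal/mol in electronic energy above the separated molecules at ωB97M-V/def2-TZVP//B3LYP-D3(BJ)/def2-SVP in the gas phase.

What changes with the kind of energy? Zero-point energy is the next thing to ask about, and it brings a barrier that comes to 15.6 kcal/mol in electronic energy with zero-point energy above the separated molecules at ωB97M-V/def2-TZVP//B3LYP-D3(BJ)/def2-SVP in the gas phase. Enthalpy brings a barrier that comes to 15.0 kcal/mol in enthalpy above the separated molecules at ωB97M-V/def2-TZVP//B3LYP-D3(BJ)/def2-SVP in the gas phase. For free energy, two choices have to be known: the treatment of the low modes and the standard state. The harmonic treatment gives a barrier that comes to 29.3 kcal/mol in free energy (harmonic, 1 atm) above the separated molecules at ωB97M-V/def2-TZVP//B3LYP-D3(BJ)/def2-SVP in the gas phase. The treatment after Grimme gives a barrier that comes to 29.9 kcal/mol in free energy (low modes after Grimme, 1 atm) above the separated molecules at ωB97M-V/def2-TZVP//B3LYP-D3(BJ)/def2-SVP in the gas phase. The standard state of a dissolved species is the reference concentration at which its free energy is counted. That choice gives a barrier that comes to 27.4 kcal/mol in free energy (harmonic, 1 M) above the separated molecules at ωB97M-V/def2-TZVP//B3LYP-D3(BJ)/def2-SVP in the gas phase, and with the Grimme treatment a barrier that comes to 28.0 kcal/mol in free energy (low modes after Grimme, 1 M) above the separated molecules at ωB97M-V/def2-TZVP//B3LYP-D3(BJ)/def2-SVP in the gas phase.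

Keeping the structures, what do other levels give? With the saddle point and the minima on both sides kept as optimised at B3LYP-D3(BJ)/def2-SVP, the barrier in electronic energy above the separated molecules in the gas phase comes to 7.8 kcal/mol at B3LYP-D3(BJ)/def2-SVP, 13.3 kcal/mol at M06-2X/def2-TZVP, 5.7 kcal/mol at PBE0-D3(BJ)/def2-SVP, 15.7 kcal/mol at ωB97X-D/def2-TZVP and 14.3 kcal/mol at ωB97M-V/def2-TZVP. How far from the geometry's own level does each land? With B3LYP-D3(BJ)/def2-SVP as the reference, M06-2X/def2-TZVP//B3LYP-D3(BJ)/def2-SVP gives a barrier, counted from the separated molecules, that is 5.5 kcal/mol higher, in electronic energy in the gas phase. In the same comparison, with B3LYP-D3(BJ)/def2-SVP as the reference, ωB97X-D/def2-TZVP//B3LYP-D3(BJ)/def2-SVP gives a barrier, counted from the separated molecules, that is 7.9 kcal/mol higher, in electronic energy in the gas phase. Likewise, with B3LYP-D3(BJ)/def2-SVP as the reference, PBE0-D3(BJ)/def2-SVP//B3LYP-D3(BJ)/def2-SVP gives a barrier, counted from the separated molecules, that is 2.1 kcal/mol lower, in electronic energy in the gas phase.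

Does a surrounding continuum change the answer? With the first solvent, at B3LYP-D3(BJ)/def2-SVP, in electronic energy, a conductor-like polarizable continuum model of acetonitrile in place of the gas phase moves the barrier, counted from the separated molecules, by 0.5 kcal/mol: the two values count as about the same, and at B3LYP-D3(BJ)/def2-SVP, in electronic energy, the SMD (solvation model based on density) continuum model of acetonitrile in place of the gas phase moves the barrier, counted from the separated molecules, by 0.5 kcal/mol: the two values count as about the same. With the second, at B3LYP-D3(BJ)/def2-SVP, in electronic energy, a conductor-like polarizable continuum model of toluene in place of the gas phase moves the barrier, counted from the separated molecules, by 0.2 kcal/mol: the two values count as about the same, and at B3LYP-D3(BJ)/def2-SVP, in electronic energy, the SMD (solvation model based on density) continuum model of toluene in place of the gas phase moves the barrier, counted from the separated molecules, by 0.9 kcal/mol: the two values count as about the same.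

Where does the step lead? The step shows a reaction energy that comes to -25.3 kcal/mol in electronic energy between the minima at the two ends of the path at ωB97M-V/def2-TZVP//B3LYP-D3(BJ)/def2-SVP in the gas phase. The same step shows a reaction energy that comes to -20.1 kcal/mol in electronic energy between the minima at the two ends of the path at B3LYP-D3(BJ)/def2-SVP in the gas phase.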